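Notes to self on one pair. The trimethylsilyl member: `C[Si](C)(C)[N:7]=[N+:6]=[N-:2].C/[CH:1]=[CH:5]/C=O>>C[Si](C)(C)[N:7]1[N:6]=[N:2][C@H:5](C=O)[C@H:1]1C`. The 4-fluorophenyl member: `Fc1ccc([N:7]=[N+:6]=[N-:2])cc1.C/[CH:1]=[CH:5]/C=O>>C[C@@H:1]1[N:7](c2ccc(F)cc2)[N:6]=[N:2][C@H:5]1C=O`.

The pair shown is made of two reactions of a single class: from left to right as drawn, a 1,3-dipolar cycloaddition of an azide to an alkene each time.

One change separates the two structures: the group on N7. It is trimethylsilyl in the trimethylsilyl member and 4-fluorophenyl in the 4-fluorophenyl member.

Left-hand side, both members: two separate molecules. One is the azide, a chain of three nitrogens, N7, N6 and N2, with a formal plus charge on N6 and a formal minus charge on N2. The other is the enal: C1 carries a methyl group, C5 carries the aldehyde group, and C1-C5 is the double bond, drawn trans.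

Right-hand side, both members: one molecule, a five-membered ring of N7, N6, N2, C5 and C1, with no formal charges. The new bonds are N7-C1 and N2-C5. Two double bonds are gone: N7-N6 drops to a single bond, and C1-C5 drops to a single bond.

The changed group sits directly on N7, an atom whose bonds change, on both sides: at the end of the azide chain on the left, on a ring atom on the right. In the trimethylsilyl member, silicon is the atom attached to N7. In the 4-fluorophenyl member, a benzene ring carbon is attached to N7, and the fluorine stands at the ring position opposite that carbon, removed from the atoms whose bonds change.

Reactants and products keep the structures optimised at B3LYP-D3(BJ)/def2-SVP, where their harmonic frequencies are computed as well; the four reaction energies are computed at B3LYP-D3(BJ)/def2-SVP for the gas phase; both reaction energies are defined alike: the difference between the separate, relaxed molecules of the two sides, with the left-hand side subtracted; lower means more negative or less positive, and a lower member is named only where the two differ by more than 1.0 kcal/mol; zero-point correction means adding, for each molecule, the energy that its harmonic vibrations keep at absolute zero.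

In electronic energy the trimethylsilyl member shows a reaction energy of -17.3 kcal/mol, the 4-fluorophenyl member one of -23.2 kcal/mol; the difference comes to 5.9 kcal/mol, and the lower value belongs to the 4-fluorophenyl member.

In the zero-point-corrected energy, -13.7 kcal/mol is computed as the reaction energy of the trimethylsilyl member, -19.3 kcal/mol as that of the 4-fluorophenyl member: a difference of 5.6 kcal/mol, and the 4-fluorophenyl member lies lower.

On paper, the 4-fluorophenyl member's reaction forwards and the trimethylsilyl member's backwards add up to an exchange, whose energy is the 4-fluorophenyl member's reaction energy less the trimethylsilyl member's.

The step from electronic energy to the zero-point-corrected energy changes the reaction energy of the trimethylsilyl member by +3.6 kcal/mol and that of the 4-fluorophenyl member by +3.9 kcal/mol; the difference was -5.9 kcal/mol and becomes -5.6 kcal/mol: a change of 0.3 kcal/mol.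

In this class, where 490 pairs of 505 reactions are counted, one reaction energy shifts by 4.1 kcal/mol and a pair's difference by 0.2 kcal/mol (median sizes); in eight pairs out of ten the difference changes by 0.4 kcal/mol at most; ranking is possible in electronic energy for 350 pairs: in the zero-point-corrected energy the ranking comes out the same in 336, opposite in none, too close to call in 14; this pair is part of that count.

For one more pair from the class, carry the difference in electronic energy over unchanged; eight times out of ten the difference in the zero-point-corrected energy lies within 0.4 kcal/mol of that; the ranking is kept in 336 of 350 ranked pairs; for a single reaction energy the median shift is 4.1 kcal/mol, two times the difference's 0.2 kcal/mol or more; the 0.4 kcal/mol reflects how the differences scatter, not how accurate the harmonic treatment is.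

In this pair the difference changes by 0.3 kcal/mol, within the rule's 0.4 kcal/mol; in electronic energy as in the zero-point-corrected energy, the lower reaction energy belongs to the 4-fluorophenyl member.

How often such an estimate holds was counted on some computed cases of the class; for further cases it may hold less often.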